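`C[C:8]([CH:2]=[CH2:9])=[CH2:1].O=C1C[C:7](=[CH2:5])C(=O)O1`

The one position that varies in this series is the group on C8, and four groups are tried there: methyl, chloro, fluoro and bromo. The four dienes are `C=CC(=C)C` for the methyl member, `C=CC(=C)Cl` for the chloro member, `C=CC(=C)F` for the fluoro member and `C=CC(=C)Br` for the bromo member. Each of them meets the same partner, `[CH2:5]=[C:7]1CC(=O)OC1=O`, a five-membered cyclic anhydride in which the ring carbon C7 carries the methylene end C5 by a double bond. For the methyl member the labelled reaction reads `C[C:8]([CH:2]=[CH2:9])=[CH2:1].O=C1C[C:7](=[CH2:5])C(=O)O1>>C[C:8]1=[CH:2][CH2:9][CH2:5][C@@:7]2(CC(=O)OC2=O)[CH2:1]1`. The other three members keep these labels and carry their own group on C8.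

All four members share the same bond changes. Two bonds form, C9-C5 and C1-C7. Three further bonds lose order as drawn: C9-C2 drops to a single bond, C8-C1 drops to a single bond, and C5-C7 drops to a single bond. C2-C8 rises to a double bond. No bond breaks. The reacting atoms are C1, C8, C2 and C9 of the diene and C5 and C7 of the partner, and at the transition state they form a ring of six atoms. The product of the methyl member, `C[C:8]1=[CH:2][CH2:9][CH2:5][C@@:7]2(CC(=O)OC2=O)[CH2:1]1`, is a spiro compound: C7 belongs both to the new six-membered ring and to the old five-membered ring.

The difference between the members sits on one atom of that ring. C8 is an inner carbon of the diene. It is bonded directly to C1, which takes up the bond to C7. It is also bonded to C2, and C2 stands between C8 and C9, the atom that takes up the bond to C5. C8 thus lies one bond from C1 and two bonds from C9. The group on C8 takes part in neither new bond, and in the product it remains on C8, at one end of the double bond C2-C8. As drawn, the members fall into two groups by the atom attached to C8: a carbon in the methyl member, and a halogen in the chloro, fluoro and bromo members. The ring size at the transition state and the atoms that take up the new bonds are common to all four.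

Three questions are open. How high is the barrier for each group on C8? Does the reaction energy change from member to member along with it? And at the saddle point, which of the two new bonds has come further, and how evenly do the two progress? The calculation supplies numbers for these four members; it assigns no cause to them, and none is offered in this discussion.

The energies need a stated convention: unless something else is named, an energy here is an electronic energy at ωB97M-V/def2-TZVP on geometries from B3LYP-D3(BJ)/def2-SVP in the gas phase, and a barrier is counted from the separated molecules. The members are compared by their endo transition states, and the exo ones are left out. In rising order of the barrier in electronic energy above the separated molecules at ωB97M-V/def2-TZVP//B3LYP-D3(BJ)/def2-SVP in the gas phase: the methyl member, 16.2 kcal/mol; the bromo member, 18.0 kcal/mol, and the chloro member, 18.1 kcal/mol, and the fluoro member, 18.8 kcal/mol, about the same. The series spans a range of 2.6 kcal/mol between the lowest and the highest value of the barrier in electronic energy above the separated molecules at ωB97M-V/def2-TZVP//B3LYP-D3(BJ)/def2-SVP in the gas phase in the series.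

Now the reaction energies, taken over the same four members. In rising order of the reaction energy in electronic energy between the separate, relaxed molecules of the two sides at ωB97M-V/def2-TZVP//B3LYP-D3(BJ)/def2-SVP in the gas phase: the bromo member, -48.5 kcal/mol, and the methyl member, -48.5 kcal/mol, and the chloro member, -48.3 kcal/mol, about the same; the fluoro member, -46.1 kcal/mol.

The remaining questions concern the saddle point itself. Bond orders are Wiberg bond orders in the IAO basis, at B3LYP-D3(BJ)/def2-SVP. Which of the two new bonds has come further in each member? At the transition state of the methyl member, C9-C5 is further along than C1-C7, and at the transition state of the chloro member, C9-C5 is further along than C1-C7. C9-C5 is further along than C1-C7 at the transition state of the fluoro member, and C9-C5 is further along than C1-C7 at the transition state of the bromo member.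

What do the distances in the optimised structures say? C9-C5 at the transition state of the methyl member, 2.07 Å, is shorter than C1-C7, 2.52 Å, and C9-C5 at the transition state of the chloro member, 2.09 Å, is shorter than C1-C7, 2.48 Å. C1-C7 at the transition state of the fluoro member, 2.51 Å, is longer than C9-C5, 2.07 Å, while C1-C7 at the transition state of the bromo member, 2.49 Å, is longer than C9-C5, 2.09 Å.

How far have the two bonds come between them? On average the two forming bonds stand at 35% of their change in bond order at the transition state of the methyl member. On average the two forming bonds stand at 35% of their change in bond order at the transition state of the chloro member, and on average the two forming bonds stand at 35% of their change in bond order at the transition state of the fluoro member. On average the two forming bonds stand at 35% of their change in bond order at the transition state of the bromo member. On the position of the saddle point along the path, the transition state is early in all four members.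

How evenly do the two bonds change in each case? The calculation finds a synchronicity of 0.67 at the transition state of the methyl member and a synchronicity of 0.70 at the transition state of the fluoro member. The remaining two members come with a synchronicity of 0.73 at the transition state of the chloro member and a synchronicity of 0.73 at the transition state of the bromo member.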